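`C[CH2:7][OH:6].c1ccc([C:9](C2CC2)=[O:2])cc1`

Notes to self on this step. C9 carries a phenyl ring and a cyclopropyl ring and is double-bonded to O2. C7 carries a methyl group, O6 and H7, and O6 carries H6. As drawn: `C[CH2:7][OH:6].c1ccc([C:9](C2CC2)=[O:2])cc1>>C[CH:7]=[O:6].c1ccc([C@H:9](C2CC2)[OH:2])cc1`. As drawn, from left to right, this step is an uncatalysed transfer of two hydrogens from an alcohol to a carbonyl group. Reading the drawing, H7 goes from C7 to C9 and H6 goes from O6 to O2. H7-C9 and H6-O2 form, H7-C7 and O6-H6 break, C9-O2 drops to a single bond and C7-O6 rises to a double bond.

The forecaster reasoned that both hydrogens would travel around one cycle of O6, H6, O2, C9, H7 and C7. It expected a single transition state with both transfers under way at once, and it expected no intermediate on either side. The phenyl and cyclopropyl groups should both stabilise the carbonyl group, so building the tetrahedral carbon at C9 should cost extra. The forecaster judged the alcohol side to be only weakly activated. The forecaster reasoned that the step would have no metal or acid to polarize the carbonyl group, and it concluded that the two partners would have to be pressed into a tight cycle. The forecaster expected a reaction energy close to thermoneutral, and it reasoned that this would put the transition state in the centre. The forecaster pictured H6 already close to O2 in the complex. It reasoned that H6-O2 would change before O6-H6.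

Conventions before any number: the level is B3LYP-D3(BJ)/def2-SVP in the gas phase, the energies are given in electronic energy and a barrier is counted from the complex of the two partners, unless something else is named. The bond orders are of Wiberg's kind, in the IAO basis.

Now the two bonds that form, H7-C9 and H6-O2. In the calculation, 27% into the stretch of the path in which the bonds change, the electronic energy at B3LYP-D3(BJ)/def2-SVP in the gas phase stands at 19.7 kcal/mol above the complex of the two partners; H7-C9 is 1.68 Å long (bond order 0.11), H6-O2 is 1.47 Å long (0.17), H7-C7 is 1.12 Å long (0.82), O6-H6 is 0.99 Å long (0.70).

Where does the transition state lie? The transition state comes at 49% of the stretch of the path in which the bonds change. The blind forecast that the transition state would be central holds: early or late is judged here by the bond orders: on average the four forming and breaking bonds have come 54% of their way at the transition state (early under 40%, late over 60%), which makes it central; the place on the way, in per cent of the stretch, is a second measure.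

Next, the height of that saddle. The calculation gives a 38.5 kcal/mol barrier at ωB97M-V/def2-TZVP//B3LYP-D3(BJ)/def2-SVP in the gas phase, in electronic energy, above the complex of the two partners. Beside it stands a 34.4 kcal/mol barrier at B3LYP-D3(BJ)/def2-SVP in the gas phase, in electronic energy, above the complex of the two partners. The blind forecast of 46.0 kcal/mol for the barrier in electronic energy above the complex of the two partners at B3LYP-D3(BJ)/def2-SVP in the gas phase turned out 11.6 kcal/mol too high.

How many stages does the path have? The blind forecast that the path would run in one stage holds: the path runs in one stage.

Do the bonds change together or one after the other? Along the path H6-O2 and H7-C9 change together. At the transition state, H7-C7 and H7-C9 are about equally far along. For H6, H6-O2 is half changed at 47% of the stretch of the path in which the bonds change, and O6-H6 is half changed at 47% of that stretch. H6-O2 and O6-H6 are about equally far along at the transition state. The blind forecast that H6-O2 would change before O6-H6 along the path stays open: the calculation does not settle it.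

Now H7-C7 and O6-H6, the two bonds that break. Past the saddle, 98% into the stretch of the path in which the bonds change, the electronic energy at B3LYP-D3(BJ)/def2-SVP in the gas phase stands at 21.1 kcal/mol above the complex of the two partners; H7-C9 is 1.11 Å long (bond order 0.84), H6-O2 is 0.98 Å long (0.77), H7-C7 is 1.81 Å long (0.07), O6-H6 is 1.68 Å long (0.10). At 98% of that stretch the path is not yet at its end: the energy there lies 13.9 kcal/mol above the minimum at the product end of the path. The step has a reaction energy of 7.2 kcal/mol at B3LYP-D3(BJ)/def2-SVP in the gas phase, in electronic energy, between the minima at the two ends of the path. At this level and between these minima, the step is more uphill than the forecaster's guess of close to thermoneutral.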